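Notes to self on the ring closure `C/[C:9]([CH:8]=[C:5]=N)=[CH:7]\N>>[H]/N=[C:5]1\[CH:8]=[C:9](C)[CH:7]1N`. Start from the drawing. The open chain `C/[C:9]([CH:8]=[C:5]=N)=[CH:7]\N` has four reacting carbons in a row: C7, C9, C8, C5. C7 is the chain end that carries the amino group. C9 carries the methyl group. C8 has only a hydrogen. C5 is the middle carbon of the cumulated unit and is double-bonded to the terminal nitrogen on one side and to C8 on the other.

What has to happen to reach `[H]/N=[C:5]1\[CH:8]=[C:9](C)[CH:7]1N`: C7-C5 forms, so a ring of four atoms closes. C9-C7 drops to a single bond. C9-C8 rises to a double bond. C8-C5 drops to a single bond. The nitrogen on C5 stays double-bonded and ends up outside the ring, and C7 ends up saturated with its amino group still attached.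

Now the expectation from the structures alone. The forecaster reasoned that the amino group pushes its lone pair toward C7, and so mistook that carbon for the nucleophilic one, which in an enamine is the far carbon of the double bond, here C9. It reasoned that C5 is the electrophilic site of the cumulated unit, so that, on its premise about C7, the attack should come cheaper than without the amino group. The forecaster thought the methyl group would matter hardly at all. The forecaster argued that building a small ring with one double bond inside and one outside should cost energy at the transition state. It reasoned that giving up the conjugation of the chain should cost energy there too. Weighing the two, it guessed a barrier of middling height. On position, the forecaster argued that the attack would start over a long distance but that C7 and C5 would have to reshape a good deal, so the transition state should sit midway between chain and ring. With one new bond and no intermediate, the path was expected to run in one stage.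

Conventions before any number: unless something else is named, an energy here is an electronic energy at B3LYP-D3(BJ)/def2-SVP in the gas phase, and a barrier is counted from the minimum at the reactant end of the path; the bond orders are of Wiberg's kind, in the IAO basis.

Walking the path, the thing to watch is the gap between the two chain ends. Near the start, at 3% of the stretch of the path in which the bonds change the electronic energy at B3LYP-D3(BJ)/def2-SVP in the gas phase is 15.3 kcal/mol above the minimum at the reactant end of the path, with C7-C5 at 2.47 Å (bond order 0.10). Where is the top? The calculation puts it so: the transition state comes at 45% of the stretch of the path in which the bonds change. The calculation gives a barrier of 28.1 kcal/mol in electronic energy above the minimum at the reactant end of the path at B3LYP-D3(BJ)/def2-SVP in the gas phase. Beside it stands a barrier of 28.8 kcal/mol in electronic energy above the minimum at the reactant end of the path at ωB97M-V/def2-TZVP//B3LYP-D3(BJ)/def2-SVP in the gas phase. On the height: the blind forecast of 23.0 kcal/mol for the barrier in electronic energy above the minimum at the reactant end of the path at B3LYP-D3(BJ)/def2-SVP in the gas phase came out 5.1 kcal/mol too low.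

Past the top, look again at the same pair of atoms on the way to the ring: at 75% of the stretch of the path in which the bonds change the electronic energy at B3LYP-D3(BJ)/def2-SVP in the gas phase is 18.0 kcal/mol above the minimum at the reactant end of the path, with C7-C5 at 1.81 Å (bond order 0.76).

On where the top lies: the blind forecast that the transition state would be central holds: judged by how far the bond changes have come, the transition state is central. On the course of the bond changes: the forecast that the path would run in one stage holds: along the path the bonds change in one stage.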